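What the two channels share: one reactant, `N/[C:4](O)=[C:6](\N)[CH2:2][C:7](=O)O`. Reading it off: C4 carries an amino group and a hydroxy group, C6 carries an amino group and the methylene carbon C2, C4 and C6 are joined by a double bond, and C2 carries C7, the carbon of the carboxylic acid group. In both channels C4-C6 drops to a single bond, and C7 gets a new bond to one of the two carbons of that double bond. In both, the reacting atoms form a ring of four atoms at the transition state. The fork sits at C7: does it trade one carbon partner for another, or does it give up an oxygen?

Channel 1 is the carbon trade: `N/[C:4](O)=[C:6](\N)[CH2:2][C:7](=O)O>>N[C:4](O)([C:7](=O)O)[C:6](N)=[CH2:2]`. C7-C4 forms, C2-C7 breaks, and C2-C6 rises to a double bond. C7 keeps both its oxygens. In the product, `[CH2:2]=[C:6](N)[C:4](N)(O)[C:7](=O)O`, the acid group stands on C4 and C2 is a methylene end. The four-atom ring here is C2, C6, C4 and C7, all carbon.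

Channel 2 is the oxygen option: `N/[C:4](O)=[C:6](\N)C[C:7](=O)[OH:3]>>N[C:4](O)([OH:3])[C:6]1(N)C[C:7]1=O`. O3 is the hydroxy oxygen on C7 in the reactant. C7-C6 forms, C4-O3 forms and C7-O3 breaks, two bonds made and one lost. C2 keeps both its carbon neighbours. In the product, `N[C:4](O)([OH:3])[C:6]1(N)C[C:7]1=O`, C2, C6 and C7 make a three-membered ring with C7 as its carbonyl carbon, and C4 carries an amino group and two hydroxy groups. The four-atom ring of this channel is C7, C6, C4 and O3, with one oxygen in it.

A note for later: the bond orders are of Wiberg's kind, in the IAO basis, at B3LYP-D3(BJ)/def2-SVP on the data set's geometries. Open questions: how far has each changing bond come at each saddle point, which channel has the lower barrier, and by how much?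

Channel 1 has two bonds to compare, both at C7. Which of them is the shorter? C7-C4 at the transition state of channel 1, 1.68 Å, and C2-C7, 1.69 Å, are about the same. On how far they have come, on average the two forming and breaking bonds stand at 52% of their change in bond order at the transition state of channel 1, and at the transition state of channel 1, C7-C4 is further along than C2-C7.

Channel 2 has three bonds to compare. Its saddle point shows lengths of 1.58 Å for C7-C6 and 1.97 Å for C4-O3 and 1.80 Å for C7-O3 at the transition state of channel 2. Setting the two carbon-oxygen bonds side by side, C7-O3 at the transition state of channel 2, 1.80 Å, is shorter than C4-O3, 1.97 Å. In bond order, on average the three forming and breaking bonds stand at 58% of their change in bond order at the transition state of channel 2.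

Now the energies, and the convention for them: the level is B3LYP-D3/TZVP in the gas phase and the energies are given in electronic energy, unless something else is named; a barrier is counted from the reactant as the data set optimised it on its own. The energies are the RGD1 data set's own, at B3LYP-D3/TZVP; the set assigned each saddle point to its reaction with a trained classifier and reports no path followed from any of them at a DFT level; bond orders and charges are ours, at B3LYP-D3(BJ)/def2-SVP on the data set's geometries. How high is each barrier? From channel 1 to channel 2 the barrier in electronic energy at B3LYP-D3/TZVP in the gas phase (above the reactant as the data set optimised it on its own) goes up by 24.9 kcal/mol, from 53.7 kcal/mol to 78.6 kcal/mol. In the calculation, channel 1 has the lower barrier of the two channels told here.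

What sets the two saddle points apart? One question at a time. Where does each transition state stand between its reactant and its product? The transition state is central in both channels. How evenly is the change shared out over the changing bonds in each channel? The synchronicity at the transition state of channel 2, 0.80, is larger than that at the transition state of channel 1, 0.47. Inside channel 2, where does C7-C6 stand against the two carbon-oxygen bonds? C7-C6 is further along than C4-O3 at the transition state of channel 2, and at the transition state of channel 2, C7-O3 is less advanced than C7-C6.

One thing remains to note down, the two product sides, the methylene compound and the three-membered ring. How do they compare in energy? The reaction energy in electronic energy at B3LYP-D3/TZVP in the gas phase (between the molecules of the two sides, each as the data set optimised it on its own) on channel 1, 8.6 kcal/mol, is lower than that on channel 2, 42.6 kcal/mol.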